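`C[C:3](=[O:7])[C:6](C1OCCO1)=[C:1]=[O:9].[CH2:4]=[O:10]`

Start with what sits on the reacting atoms. C1 is the central carbon of a ketene and carries O9. Its neighbour C6 bears a five-membered ring with two oxygens, and next to C6 stands C3, the carbon of an acetyl group with its oxygen O7 and its methyl. The partner is formaldehyde, with C4 doubly bonded to O10 and only hydrogens on C4.

The whole step is `C[C:3](=[O:7])[C:6](C1OCCO1)=[C:1]=[O:9].[CH2:4]=[O:10]>>C[C:3]1=[C:6](C2OCCO2)[C:1](=[O:9])[O:10][CH2:4][O:7]1`. The step drawn here, read from left to right, is a [4+2] cycloaddition of an alpha-oxoketene with a carbonyl compound to a 1,3-dioxin-4-one.

What changes? Two bonds form, O7-C4 and C1-O10. The product holds a six-membered ring with two ring oxygens. C3-C6 rises to a double bond, and O7-C3, C6-C1 and C4-O10 each drops to a single bond.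

How high should the barrier be? The forecaster reasoned that C1 was strongly electrophilic. It thought the acetyl group would polarise the chain from O7 to C1. Formaldehyde should approach easily, having no alkyl groups to weaken its oxygen or block the way, though the forecaster was mistaken about the oxygen, which alkyl groups in fact make more nucleophilic. The forecaster concluded that the cost would lie mainly in organising the partners and in lost conjugation of the cumulene.

And the energy of the whole step? The forecaster argued that two new carbon-oxygen bonds and a stable ester carbonyl would outweigh the two lost double bonds. It expected formaldehyde to give a stronger release than a ketone would.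

Now to the calculation. Unless something else is named, an energy here is an electronic energy at ωB97M-V/def2-TZVP on geometries from B3LYP-D3(BJ)/def2-SVP in the gas phase, and a barrier is counted from the separated molecules. Counted that way, the step has a barrier of 5.7 kcal/mol in electronic energy above the separated molecules at ωB97M-V/def2-TZVP//B3LYP-D3(BJ)/def2-SVP in the gas phase. The blind forecast of 12.0 kcal/mol for the barrier in electronic energy above the separated molecules at ωB97M-V/def2-TZVP//B3LYP-D3(BJ)/def2-SVP in the gas phase was 6.3 kcal/mol too high.

You can quote the same saddle point in other kinds of energy, so walk up the ladder. Next comes a barrier of 8.3 kcal/mol in electronic energy with zero-point energy above the separated molecules at ωB97M-V/def2-TZVP//B3LYP-D3(BJ)/def2-SVP in the gas phase. The following rung is a barrier of 7.1 kcal/mol in enthalpy above the separated molecules at ωB97M-V/def2-TZVP//B3LYP-D3(BJ)/def2-SVP in the gas phase. What about free energy? The harmonic treatment comes to a barrier of 19.9 kcal/mol in free energy (harmonic, 1 atm) above the separated molecules at ωB97M-V/def2-TZVP//B3LYP-D3(BJ)/def2-SVP in the gas phase.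

The treatment of low modes after Grimme gives each vibration an entropy between that of a harmonic oscillator and that of a free rotor, closer to the rotor the softer the vibration, while zero-point energy and enthalpy stay harmonic. With it you arrive at a barrier of 20.2 kcal/mol in free energy (low modes after Grimme, 1 atm) above the separated molecules at ωB97M-V/def2-TZVP//B3LYP-D3(BJ)/def2-SVP in the gas phase.

Now change the standard state. The harmonic route then comes to a barrier of 18.0 kcal/mol in free energy (harmonic, 1 M) above the separated molecules at ωB97M-V/def2-TZVP//B3LYP-D3(BJ)/def2-SVP in the gas phase. The route after Grimme comes to a barrier of 18.3 kcal/mol in free energy (low modes after Grimme, 1 M) above the separated molecules at ωB97M-V/def2-TZVP//B3LYP-D3(BJ)/def2-SVP in the gas phase.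

From where do you count? The two partners also form a complex, a minimum at the reactant end of the path. From that complex the step has a barrier of 12.5 kcal/mol in electronic energy above the complex of the two partners at ωB97M-V/def2-TZVP//B3LYP-D3(BJ)/def2-SVP in the gas phase. The same start, in the last kind of free energy, gives a barrier of 15.2 kcal/mol in free energy (low modes after Grimme, 1 M) above the complex of the two partners at ωB97M-V/def2-TZVP//B3LYP-D3(BJ)/def2-SVP in the gas phase.

Where does the step lead? The step has a -35.5 kcal/mol reaction energy in electronic energy between the separate, relaxed molecules of the two sides at ωB97M-V/def2-TZVP//B3LYP-D3(BJ)/def2-SVP in the gas phase. The blind forecast of -33.0 kcal/mol for the reaction energy in electronic energy between the separate, relaxed molecules of the two sides at ωB97M-V/def2-TZVP//B3LYP-D3(BJ)/def2-SVP in the gas phase was 2.5 kcal/mol too high. The two ends show a -27.5 kcal/mol reaction energy in electronic energy between the minima at the two ends of the path at ωB97M-V/def2-TZVP//B3LYP-D3(BJ)/def2-SVP in the gas phase. The same ends carry a -26.2 kcal/mol reaction energy in electronic energy between the minima at the two ends of the path at B3LYP-D3(BJ)/def2-SVP in the gas phase.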